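Notes for later, on one abstraction. What is drawn: `O1[C@@H:5](c2oc(-c3ccccc3Cl)nn2)CCc2cc(F)ccc21.c12ccccc1C(=O)[N:2]([O:1])C2=O>>c1cc2O[C:5](c3oc(nn3)-c3c(cccc3)Cl)CCc2cc1F.c12c(C([N:2](C1=O)[OH:1])=O)cccc2`. On the left, C5 of the substrate carries H5, the ring oxygen, a ring methylene and an oxadiazole ring, and that oxadiazole bears a chlorophenyl group. A fluorine stands on the benzene ring of the fused system. The partner is the phthalimide oxyl, with O1 on N2 of the imide ring. On the right, the former H5 sits on O1 and C5 bears no hydrogen. H5-O1 forms and C5-H5 breaks.

The reaction is a hydrogen atom transfer to the phthalimide N-oxyl radical.

The forecaster was shown the drawings, the changing bonds, the method and what was asked, but no number. The forecaster reasoned that C5 was tertiary and unusually activated. It reasoned that the ring oxygen could donate its lone pair into the developing radical, though conjugation with the fluorinated arene should weaken that donation somewhat. The oxadiazole ring was thought to spread the spin as a pi acceptor. The forecaster concluded that this carbon-hydrogen bond would be considerably weaker than an ordinary tertiary one. It argued that the electrophilic oxyl radical and the electron-poor oxadiazole should work against polar stabilisation of the transition state, and that this would partly offset the weak bond. The forecaster argued that contacts lost between the bound partners would add to the barrier too. The forecaster inferred a barrier height from this balance. The forecaster pictured a nearly central transition state, with C5-H5 stretched from its normal length. It expected H5-O1 to be the shorter of the two in absolute terms, since oxygen-hydrogen bonds should be intrinsically shorter.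

For everything below, values are gas-phase electronic energy, measured from the complex of both partners. The coordinates and energies come from OrbMol v2 (a neural network potential). The potential imitates ωB97M-V with def2-TZVPD. A small network trained on similar steps at the potential's target DFT level corrected each electronic energy.

Energies come before geometry here. The step comes with a reaction energy of -3.1 kcal/mol from the first minimum to the last, where the products remain together as one complex. For its height, the computation returns a 19.7 kcal/mol barrier. The blind guess of 12.0 kcal/mol for the barrier ended up 7.7 kcal/mol too low. The start is one located arrangement of the partners, in one conformer, which need not be the lowest.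

Now the atoms. Inside the oxyl radical, N2-O1 shows an N2-O1 length of 1.25 Å at the path's reactant end, an N2-O1 distance of 1.32 Å in the transition state and an N2-O1 distance of 1.36 Å at the product end of the path. On the carbon side, the optimised structures have a C5-H5 distance of 1.10 Å at the path's start and a C5-H5 distance of 1.31 Å in the transition structure. The forecast of 1.30 Å for C5-H5 proved 0.01 Å too short. Around O1, the computed geometries give H5-O1 measuring 0.98 Å in the path's last minimum and an H5-O1 distance of 1.24 Å at the saddle. The guess of 1.22 Å for H5-O1 ended up 0.02 Å too short. Zero-point energy is missing from the electronic energies, while a hydrogen moves in this step. A hydrogen bond that is not drawn joins the former H5 to a ring nitrogen (two bonds from C5) at the end.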